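`COc1ccc(N2[CH2:5][CH:7]=[CH:1][CH2:6]2)cc1`

A ring nitrogen bearing a para-methoxyphenyl group stands next to both reacting carbons, C5 and C6, in the step `COc1ccc(N2[CH2:5][CH:7]=[CH:1][CH2:6]2)cc1>>COc1ccc(-n2[cH:5][cH:7][cH:1][cH:6]2)cc1.[H][H]`. The step drawn here, read from left to right, is a loss of dihydrogen from a five-membered ring (a 1,4-elimination across the ring). The reactant is a single molecule, a dihydropyrrole with the para-methoxyphenyl group on its nitrogen and one double bond in its ring, drawn between C7 and C1. C5 and C6 are the methylene carbons of this ring, each with two hydrogens; H5 is one of the pair on C5, and H6 is one of the pair on C6. The product side holds two molecules: a pyrrole with the para-methoxyphenyl group on its nitrogen, and dihydrogen. H5-C5 breaks and C6-H6 breaks. H5-H6 forms, and it links two atoms that share no bond in the reactant. Each of C5 and C6 carries one hydrogen on the product side. In the drawn ring, C5-C7 rises to a double bond, C1-C6 rises to a double bond, and C7-C1 drops to a single bond. C5 and C6 are saturated ring carbons on the reactant side and members of double bonds on the product side. Neither side carries a formal charge. Each reaction energy is the difference between the separate, relaxed molecules of the two sides: what the product side has, less what the reactant side has; the level is B3LYP-D3(BJ)/def2-SVP in the gas phase, for geometries and harmonic frequencies too; throughout this class one molecule becomes two. A correction of -7.7 kcal/mol leads from this step's reaction energy of 8.7 kcal/mol in electronic energy to 1.0 kcal/mol with zero-point energy. Every vibration keeps some energy even at absolute zero, its zero-point energy; two molecules made from one have fewer vibrations together than the one had. For the 8,144 computed steps of whatever class in which one molecule becomes two, the largest with 24 non-hydrogen atoms, the median correction is -3.8 kcal/mol, four in five from -5.0 kcal/mol to -2.4 kcal/mol; without a class to go by, the estimate is the electronic reaction energy less 3.8 kcal/mol, give or take 1.4 kcal/mol. The 210 steps counted for this class have their median correction at -7.7 kcal/mol, and four in five of the corrections lie between -8.9 kcal/mol and -7.6 kcal/mol; the step told here stands inside that range. The finer rule puts the reaction energy with zero-point energy of a further step of the class at its electronic reaction energy less 7.7 kcal/mol, margin 1.2 kcal/mol, that range's farthest reach from its median; the margins told here describe the correction's spread, not the reaction energy's accuracy. This step by the coarser rule: 4.9 kcal/mol, against 1.0 kcal/mol from the calculation, a gap of 3.9 kcal/mol, outside that rule's margin of 1.4 kcal/mol. The class's rule on this step: 8.7 kcal/mol less 7.7 kcal/mol gives 1.0 kcal/mol, which is the computed value to the tenth; on this step the class's rule is the closer of the two.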